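`[N-:3]=[N+:5]=[O:8].Fc1ccc([C:1]#[CH:2])cc1`

Two bonds have to be made, O8-C2 and N3-C1, and so far the drawing is all there is to trust. The step carries a label on every reacting atom: `[N-:3]=[N+:5]=[O:8].Fc1ccc([C:1]#[CH:2])cc1>>Fc1ccc(-[c:1]2[n:3][n:5][o:8][cH:2]2)cc1`. The step drawn here, read from left to right, is a 1,3-dipolar cycloaddition of nitrous oxide to an alkyne.

Check that name against the atoms. On the left, `[N-:3]=[N+:5]=[O:8]` is a chain of three atoms, N3, N5 and O8, with the minus sign on N3 and the plus sign on N5. N3 is double-bonded to N5, and N5 is double-bonded to O8. Beside it stands `Fc1ccc([C:1]#[CH:2])cc1`, where a triple bond joins C1 and C2. C1 carries the benzene ring, with the fluorine para to C1, and C2 carries a hydrogen. On the right, `Fc1ccc(-[c:1]2[n:3][n:5][o:8][cH:2]2)cc1` has C1, N3, N5, O8 and C2 in a ring of five atoms. Walk round that ring: C1 is bonded to N3, N3 to N5, N5 to O8, O8 to C2, and C2 back to C1. The fluorinated benzene ring is still on C1, and the hydrogen is still on C2. So each end of the chain has taken one carbon: N3 the carbon with the ring, O8 the carbon with the hydrogen. The links O8-N5, N5-N3 and C2-C1 stand on both sides of the arrow, each drawn as a multiple bond on the left and as a ring bond on the right.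

A number is worth believing once its terms are stated. Unless something else is named, barriers are counted from the complex of the two partners and given in electronic energy, in the gas phase, at B3LYP-D3(BJ)/def2-SVP. Likewise, bond orders are Wiberg bond orders in the IAO basis and charges are IAO charges.

How far apart are O8 and C2, and N3 and C1, at the first point worth checking? Once 4% of the stretch of the path in which the bonds change lies behind, the electronic energy at B3LYP-D3(BJ)/def2-SVP in the gas phase has come to 20.0 kcal/mol above the complex of the two partners; O8-C2 measures 2.37 Å (bond order 0.08), N3-C1 measures 2.40 Å (0.08). Along the path the bonds change in one stage.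

Where on the path, then, does the transition state lie? The transition state is reached at 33% of the stretch of the path in which the bonds change. How high is that point? The calculation gives a barrier of 28.4 kcal/mol above the complex of the two partners, in electronic energy at B3LYP-D3(BJ)/def2-SVP in the gas phase. Beside it stands a barrier of 32.4 kcal/mol above the complex of the two partners, in electronic energy at ωB97M-V/def2-TZVP//B3LYP-D3(BJ)/def2-SVP in the gas phase. Is that transition state early or late? Early or late is judged here by the bond orders: on average the two forming bonds have come 27% of their way at the transition state (early under 40%, late over 60%), which makes it early; the place on the way, in per cent of the stretch, is a second measure.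

Now O8-C2 and N3-C1 once more: what do they measure at a point past the transition state? Once 96% of the stretch of the path in which the bonds change lies behind, the electronic energy at B3LYP-D3(BJ)/def2-SVP in the gas phase has come to 29.7 kcal/mol below the complex of the two partners; O8-C2 measures 1.43 Å (bond order 1.08), N3-C1 measures 1.47 Å (1.13). At 96% of that stretch the path is not yet at its end: the energy there lies 10.7 kcal/mol above the minimum at the product end of the path. The calculation gives a reaction energy of -40.4 kcal/mol between the minima at the two ends of the path, in electronic energy at B3LYP-D3(BJ)/def2-SVP in the gas phase.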